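The step is `CC(C)[C@@]1(C)C[C@H:8]2[N:4]=[N:1][C@@H:5]1[CH:6]=[N:9]2>>CC(C)[C@@]1(C)C[CH:8]=[N:9][CH:6]=[CH:5]1.[N:1]#[N:4]`, and the bonds that have to break are C5-N1 and N4-C8; no connection forms between atoms that were unbonded in the reactant. The rest is a change of bond order along atoms already joined. C5-C6 rises to a double bond, C8-N9 rises to a double bond, N9-C6 drops to a single bond, and N1-N4 goes from double to triple in the departing nitrogen molecule.

Look at the reactant the way a chemist draws it. C5 and C8 are the bridgeheads of a bicyclic skeleton, and three bridges of two atoms each run between them. One bridge is the nitrogen pair N1 and N4, joined by a double bond. The second is C6 and N9, joined by a carbon-nitrogen double bond. The third is saturated: a methylene carbon on C8 and, on C5, a quaternary carbon with a methyl group and an isopropyl group. That third bridge takes no part in the bond changes.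

Remove the nitrogen bridge and the other two remain joined through C5 and C8 in one ring of six atoms: C5, C6, N9, C8, the methylene carbon and the quaternary carbon. That ring is `CC(C)[C@]1(C)[CH:5]=[CH:6][N:9]=[CH:8]C1`, and the nitrogen bridge leaves as `N#N`. The two double bonds of the ring, C8-N9 and C5-C6, are linked through the single bond N9-C6. Each of C5, C6 and C8 keeps its hydrogen. C5 and C8 are stereocentres in the reactant and lose that status in the product, while the quaternary carbon remains one. One neutral molecule goes in and two neutral molecules come out, and no drawn structure carries a formal charge.

Each number in a solvent rests on single points at the gas-phase geometries, in electronic energy at B3LYP-D3(BJ)/def2-SVP, and is set against the gas phase; the barrier is counted from the minimum at the reactant end of the path; up to 0.5 kcal/mol counts as about the same. For this step the calculation gives a barrier of 8.6 kcal/mol in the gas phase. The two products are the six-membered ring and the nitrogen molecule. The conductor-like model raises the barrier by 1.9 kcal/mol in acetonitrile and raises it by 1.0 kcal/mol in toluene. SMD raises the barrier by 2.4 kcal/mol in acetonitrile and raises it by 1.2 kcal/mol in toluene. For each solvent the two continuum models, the conductor-like one and SMD, give barriers within 0.5 kcal/mol of each other. C5 and C8 are the two carbons that give up their bonds to nitrogen. The charges are IAO charges. The labelled atoms are the bridgeheads C5 and C8, the bridge nitrogens N1 and N4, and C6 and N9 of the carbon-nitrogen bridge; C5-N1 and N4-C8 break, C5-C6 and C8-N9 rise to double bonds, N9-C6 drops to a single bond, and N1-N4 goes from double to triple. The labelled atoms bear about as much charge, whatever its sign, at the transition state as at the reactant end of the path. Of every 100 steps computed alike whose labelled atoms bear about as much charge, signs aside, at the transition state, acetonitrile in the conductor-like model lowers the barrier in 48, leaves it about the same in 35 and raises it in 17: this step is one of the 17 with the higher barrier; in SMD acetonitrile raises this step's barrier.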